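In `[cH:6]1[cH:5][cH:9][n:2][n:3][cH:4]1.CN(C)[CH:8]=[CH2:7]>>CN(C)[C@@H:8]1[C@H:4]2[CH:6]=[CH:5][C@H:9]([N:2]=[N:3]2)[CH2:7]1` the dimethylamino group sits on C8 of the alkene, and the other alkene end, C7, is a bare methylene. In the six-membered ring, C4 stands next to N3 and C9 next to N2, and the two nitrogens are bonded to each other.

Which bonds change? Two bonds form, C9-C7 and C4-C8. In the drawn product C6-C5 rises to a double bond, and N2-N3 rises to a double bond as well, while C7-C8 drops to a single bond. The step drawn here, read from left to right, is a Diels-Alder reaction of an azine with an alkene or allene.

What would the structures alone lead one to expect? The forecaster reasoned that the two ring nitrogens would leave the ring poor in electrons. It reasoned that the amine would push density into the alkene. This polar match should lower the climb. The ring should still be reluctant to react, since it would have to give up its aromatic stabilisation. The forecaster weighed these two effects against each other for the barrier.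

How high is the barrier? The level is ωB97M-V/def2-TZVP//B3LYP-D3(BJ)/def2-SVP in the gas phase, the energies are given in electronic energy and a barrier is counted from the separated molecules, unless something else is named. The calculation gives the step a 25.0 kcal/mol barrier at ωB97M-V/def2-TZVP//B3LYP-D3(BJ)/def2-SVP in the gas phase, in electronic energy, above the separated molecules. The blind forecast of 21.0 kcal/mol for the barrier in electronic energy above the separated molecules at ωB97M-V/def2-TZVP//B3LYP-D3(BJ)/def2-SVP in the gas phase lies 4.0 kcal/mol under the calculated value.

From where else can the climb be counted? The two partners also form a complex, and that minimum is a second zero. Taken from there, the step has a 30.0 kcal/mol barrier at ωB97M-V/def2-TZVP//B3LYP-D3(BJ)/def2-SVP in the gas phase, in electronic energy, above the complex of the two partners.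

How far apart do the two zeros lie? Counted from the complex of the two partners the barrier in electronic energy at B3LYP-D3(BJ)/def2-SVP in the gas phase is 7.5 kcal/mol higher than counted from the separated molecules. One caution: in a basis of this size each partner borrows the other's basis functions once the two are close, which lowers the complex and the transition state by a few kcal/mol against the separated molecules (basis-set superposition).

What does the choice of level do? The structures stay as they are, and only the energies are taken anew. With the saddle point and the minima on both sides kept as optimised at B3LYP-D3(BJ)/def2-SVP, the barrier in electronic energy above the separated molecules in the gas phase comes to 19.6 kcal/mol at B3LYP-D3(BJ)/def2-SVP, 29.1 kcal/mol at B3LYP/6-31G(d), 16.1 kcal/mol at PBE0-D3(BJ)/def2-SVP, 23.0 kcal/mol at ωB97X-D/6-311+G(d,p) and 25.0 kcal/mol at ωB97M-V/def2-TZVP.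

The shifts come one by one. First, with B3LYP-D3(BJ)/def2-SVP as the reference, B3LYP/6-31G(d)//B3LYP-D3(BJ)/def2-SVP gives a barrier, counted from the separated molecules, that is 9.5 kcal/mol higher, in electronic energy in the gas phase. Next, with B3LYP-D3(BJ)/def2-SVP as the reference, PBE0-D3(BJ)/def2-SVP//B3LYP-D3(BJ)/def2-SVP gives a barrier, counted from the separated molecules, that is 3.5 kcal/mol lower, in electronic energy in the gas phase. Last, with B3LYP-D3(BJ)/def2-SVP as the reference, ωB97X-D/6-311+G(d,p)//B3LYP-D3(BJ)/def2-SVP gives a barrier, counted from the separated molecules, that is 3.4 kcal/mol higher, in electronic energy in the gas phase.

Where does the step lead? The forecaster argued that two new carbon-carbon bonds would pay well for the pi bonds lost. It reasoned that the lost aromatic stabilisation and the bicyclic skeleton with its weak nitrogen bridge would eat into that gain. The step should still release energy.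

The step has a reaction energy of -6.1 kcal/mol at ωB97M-V/def2-TZVP//B3LYP-D3(BJ)/def2-SVP in the gas phase, in electronic energy, between the separate, relaxed molecules of the two sides. The blind forecast of -10.0 kcal/mol for the reaction energy in electronic energy between the separate, relaxed molecules of the two sides at ωB97M-V/def2-TZVP//B3LYP-D3(BJ)/def2-SVP in the gas phase lies 3.9 kcal/mol under the calculated value. The path has a reaction energy of -1.1 kcal/mol at ωB97M-V/def2-TZVP//B3LYP-D3(BJ)/def2-SVP in the gas phase, in electronic energy, between the minima at the two ends of the path. The geometry's own level shows a reaction energy of 5.9 kcal/mol at B3LYP-D3(BJ)/def2-SVP in the gas phase, in electronic energy, between the minima at the two ends of the path.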